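Bonds first, reading `C[C:6]#[N+:5][CH-:8][C:1](C1OCCO1)=[CH2:7]>>C[C:6]1=[N:5][CH:8]=[C:1](C2OCCO2)[CH2:7]1`. C6-C7 is the new bond, and it is the one bond that forms. C1-C7 drops to a single bond and C8-C1 rises to a double bond. C6-N5 goes from triple to double as drawn. C8-N5 is drawn single on both sides. The left side carries a formal plus on N5 and a formal minus on C8; the right side carries no formal charges. The methyl group stays on C6, and the ring with two oxygens stays on C1. The product's nitrogen ring has five atoms.

The step drawn here, read from left to right, is a 1,5-electrocyclisation of a C-vinyl nitrile ylide.

Open points for later me: how high is the climb to the saddle point? How far does that figure move when the kind of energy changes? How far does it move when the same geometries go to other levels? Where does the step end up?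

The level is ωB97M-V/def2-TZVP//B3LYP-D3(BJ)/def2-SVP in the gas phase and the energies are given in electronic energy, unless something else is named; a barrier is counted from the reactant at its lowest located minimum. Bare electronic energy is the starting line: the closure has a barrier in electronic energy above the reactant at its lowest located minimum at ωB97M-V/def2-TZVP//B3LYP-D3(BJ)/def2-SVP in the gas phase that comes to 10.2 kcal/mol. Zero-point energy comes next, and the saddle point then carries a barrier in electronic energy with zero-point energy above the reactant at its lowest located minimum at ωB97M-V/def2-TZVP//B3LYP-D3(BJ)/def2-SVP in the gas phase that comes to 9.8 kcal/mol. For comparison, going from electronic energy to electronic energy with zero-point energy at B3LYP-D3(BJ)/def2-SVP in the gas phase moves the barrier, counted from the reactant at its lowest located minimum, by 0.4 kcal/mol, which counts as about the same.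

Note to self: the enthalpy of activation is the heat content of the saddle point minus that of the reactant, taken at constant pressure. In those terms the step has a barrier in enthalpy above the reactant at its lowest located minimum at ωB97M-V/def2-TZVP//B3LYP-D3(BJ)/def2-SVP in the gas phase that comes to 9.2 kcal/mol. Alongside that, going from electronic energy to enthalpy at B3LYP-D3(BJ)/def2-SVP in the gas phase moves the barrier, counted from the reactant at its lowest located minimum, by 1.0 kcal/mol, which counts as about the same.

Harmonic free energy gives a barrier in free energy (harmonic, 1 atm) above the reactant at its lowest located minimum at ωB97M-V/def2-TZVP//B3LYP-D3(BJ)/def2-SVP in the gas phase that comes to 10.6 kcal/mol. Grimme's treatment of the low modes brings a barrier in free energy (low modes after Grimme, 1 atm) above the reactant at its lowest located minimum at ωB97M-V/def2-TZVP//B3LYP-D3(BJ)/def2-SVP in the gas phase that comes to 10.4 kcal/mol. Now the standard state: the harmonic treatment carries a barrier in free energy (harmonic, 1 M) above the reactant at its lowest located minimum at ωB97M-V/def2-TZVP//B3LYP-D3(BJ)/def2-SVP in the gas phase that comes to 10.6 kcal/mol. With the low-mode treatment on top, the molar standard state carries a barrier in free energy (low modes after Grimme, 1 M) above the reactant at its lowest located minimum at ωB97M-V/def2-TZVP//B3LYP-D3(BJ)/def2-SVP in the gas phase that comes to 10.4 kcal/mol. For that last kind, going from electronic energy to free energy (low modes after Grimme, 1 M) at B3LYP-D3(BJ)/def2-SVP in the gas phase moves the barrier, counted from the reactant at its lowest located minimum, by 0.2 kcal/mol, which counts as about the same.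

Now hold the structures still and swap the method. Keeping the structures of the saddle point and of the minima on both sides as B3LYP-D3(BJ)/def2-SVP gave them, the barrier in electronic energy above the reactant at its lowest located minimum in the gas phase is 12.8 kcal/mol at B3LYP-D3(BJ)/def2-SVP, 13.2 kcal/mol at B3LYP/6-31G(d), 11.6 kcal/mol at B3LYP-D3(BJ)/6-31G(d), 12.1 kcal/mol at B3LYP-D3(BJ)/def2-TZVP and 10.2 kcal/mol at ωB97M-V/def2-TZVP. Taking the geometry's own level as reference, going from B3LYP-D3(BJ)/def2-SVP to B3LYP-D3(BJ)/def2-TZVP//B3LYP-D3(BJ)/def2-SVP, in electronic energy in the gas phase, moves the barrier, counted from the reactant at its lowest located minimum, by 0.7 kcal/mol, which counts as about the same. Next, going from B3LYP-D3(BJ)/def2-SVP to B3LYP-D3(BJ)/6-31G(d)//B3LYP-D3(BJ)/def2-SVP, in electronic energy in the gas phase, lowers the barrier, counted from the reactant at its lowest located minimum, by 1.2 kcal/mol. Then, going from B3LYP-D3(BJ)/def2-SVP to B3LYP/6-31G(d)//B3LYP-D3(BJ)/def2-SVP, in electronic energy in the gas phase, moves the barrier, counted from the reactant at its lowest located minimum, by 0.4 kcal/mol, which counts as about the same.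

Last point, the end of the path. The closure has a -41.7 kcal/mol reaction energy in electronic energy between the minima at the two ends of the path at B3LYP-D3(BJ)/def2-SVP in the gas phase. The step shows a -50.8 kcal/mol reaction energy in electronic energy between the minima at the two ends of the path at ωB97M-V/def2-TZVP//B3LYP-D3(BJ)/def2-SVP in the gas phase.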